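`C/[CH:5]=[CH:9]\[CH:7]=[CH2:2].c1coc([CH:4]=[O:3])n1`

What does replacing the acetoxymethyl group on C4 by an oxazol-2-yl group do to the barrier and to the transition state of this addition of an aldehyde to a diene? The oxazol-2-yl member is drawn as `C/[CH:5]=[CH:9]\[CH:7]=[CH2:2].c1coc([CH:4]=[O:3])n1>>C[C@H:5]1[CH:9]=[CH:7][CH2:2][O:3][C@H:4]1c1ncco1`. The acetoxymethyl member takes the same diene, `[CH2:2]=[CH:7]/[CH:9]=[CH:5]\C`, with the aldehyde `CC(=O)OC[CH:4]=[O:3]` in place of `[O:3]=[CH:4]c1ncco1`. In both, C4 is the carbonyl carbon and O3 its oxygen. C5 is the diene end that bears the methyl group, and C2 is the methylene end. The varied group sits directly on C4, an atom that gains a bond. In one member C4 carries the ring carbon lying between the nitrogen and the oxygen of the oxazole; in the other it carries a methylene group whose oxygen belongs to an ester. Two bonds form, C5-C4 and C2-O3, and a six-membered ring closes. C4-O3, C5-C9 and C7-C2 drop to single bonds, and C9-C7 rises to a double bond.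

The forecaster reasoned that the ester oxygen would withdraw electrons through one carbon and lower the carbonyl's empty orbital somewhat. It thought that the oxazole ring would be strongly electron-poor and conjugated with the carbonyl. It reasoned that this ring should lower the empty orbital more effectively than the remote ester could. The forecaster expected the oxazol-2-yl member to have the lower barrier, and it guessed a size for the gap as well.

Unless something else is named, an energy here is an electronic energy at ωB97M-V/def2-TZVP on geometries from B3LYP-D3(BJ)/def2-SVP in the gas phase and a barrier is counted from the separated molecules. The members are compared by their exo transition states, and the endo ones are left out. On the direction of the effect, the blind forecast that the oxazol-2-yl member would have the lower barrier holds: the barrier in electronic energy above the separated molecules at ωB97M-V/def2-TZVP//B3LYP-D3(BJ)/def2-SVP in the gas phase for the acetoxymethyl member, 30.1 kcal/mol, is higher than that for the oxazol-2-yl member, 28.5 kcal/mol. The blind forecast of 2.0 kcal/mol for the gap by which the oxazol-2-yl member would lie below the other, both barriers taken in electronic energy above the separated molecules at ωB97M-V/def2-TZVP//B3LYP-D3(BJ)/def2-SVP in the gas phase, came out 0.4 kcal/mol too large, which counts as a hit. In the calculation, the barrier in electronic energy above the separated molecules at ωB97M-V/def2-TZVP//B3LYP-D3(BJ)/def2-SVP in the gas phase of the oxazol-2-yl member lies 1.6 kcal/mol below that of the acetoxymethyl member.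

Now the two transition states, bond by bond. The group stands on C4. The bond to ask about is C5-C4, and then C2-O3. By bond order is meant the Wiberg bond order in the IAO basis, at B3LYP-D3(BJ)/def2-SVP. The two members are about the same in the mean share of their change in bond order that the two forming bonds have made, the share of its change in bond order that C5-C4 has made and the share of its change in bond order that C2-O3 has made, all at the transition state. At the transition state of the oxazol-2-yl member, C5-C4 and C2-O3 are about equally far along.

How evenly the two bonds change comes next. The synchronicity at the transition state of the oxazol-2-yl member, 0.99, is larger than that at the transition state of the acetoxymethyl member, 0.90. Then the place of the saddle point on the path: the transition state is central in both members.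

The step ends in the ring product, drawn for the oxazol-2-yl member as `C[C@H]1C=CCO[C@H]1c1ncco1`. The reaction energy in electronic energy between the separate, relaxed molecules of the two sides at ωB97M-V/def2-TZVP//B3LYP-D3(BJ)/def2-SVP in the gas phase for the oxazol-2-yl member, -26.5 kcal/mol, is higher than that for the acetoxymethyl member, -28.3 kcal/mol.

The last comparison repeats the two barriers with the method of the geometries. The barrier in electronic energy above the separated molecules at B3LYP-D3(BJ)/def2-SVP in the gas phase for the acetoxymethyl member, 24.2 kcal/mol, and that for the oxazol-2-yl member, 23.7 kcal/mol, are about the same.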